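In `CC[B:5](CC)[CH2:9][C:8](CC#N)=[O:6]>>CC[B:5](CC)[O:6][C:8](CC#N)=[CH2:9]`, the bond B5-O6 has to be made and the bond B5-C9 has to be broken. The step drawn here, read from left to right, is a 1,3-shift of boron from carbon to oxygen in an alpha-boryl ketone. B5 carries two ethyl groups on each side of the reaction, and C8 carries the cyanomethyl group on each side. C8-O6 drops to a single bond and C9-C8 rises to a double bond, so C9 becomes a methylene end and boron sits on oxygen.

What has to be known about this shift? How high does the saddle point stand above the reactant, and what is the energy of the whole step? A careful reader then asks how far each figure depends on the level used to get it. Does a change of basis set move the barrier? Does a change of density functional move it? And is the reaction energy as open to change as the barrier?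

Start with the structures. The saddle point and the minima on both sides were optimised at B3LYP-D3(BJ)/def2-SVP, and every other level here is a single point on those structures. Here the level is B3LYP-D3(BJ)/def2-SVP in the gas phase, energies are told in electronic energy and a barrier is measured from the reactant at its lowest located minimum, save where something else is named. On the way from the reactant, the shift has to pass a barrier that comes to 14.7 kcal/mol above the reactant at its lowest located minimum, in electronic energy at B3LYP-D3(BJ)/def2-SVP in the gas phase. The step as a whole carries a reaction energy of -16.1 kcal/mol between the reactant and the product, each at its lowest located minimum, in electronic energy at B3LYP-D3(BJ)/def2-SVP in the gas phase.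

Take the two single points that differ from this reference in basis set alone. One of them yields a barrier that comes to 15.1 kcal/mol above the reactant at its lowest located minimum, in electronic energy at B3LYP-D3(BJ)/6-31G(d)//B3LYP-D3(BJ)/def2-SVP in the gas phase. For the whole step it yields a reaction energy of -15.5 kcal/mol between the reactant and the product, each at its lowest located minimum, in electronic energy at B3LYP-D3(BJ)/6-31G(d)//B3LYP-D3(BJ)/def2-SVP in the gas phase. What is the shift in the barrier? With B3LYP-D3(BJ)/def2-SVP as the reference, B3LYP-D3(BJ)/6-31G(d)//B3LYP-D3(BJ)/def2-SVP moves the barrier, counted from the reactant at its lowest located minimum, by no more than 0.4 kcal/mol, in electronic energy in the gas phase: the two values count as about the same.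

The other basis set brings a barrier that comes to 16.5 kcal/mol above the reactant at its lowest located minimum, in electronic energy at B3LYP-D3(BJ)/def2-TZVP//B3LYP-D3(BJ)/def2-SVP in the gas phase. The whole step then carries a reaction energy of -15.2 kcal/mol between the reactant and the product, each at its lowest located minimum, in electronic energy at B3LYP-D3(BJ)/def2-TZVP//B3LYP-D3(BJ)/def2-SVP in the gas phase. How far does this barrier stand from the reference? With B3LYP-D3(BJ)/def2-SVP as the reference, B3LYP-D3(BJ)/def2-TZVP//B3LYP-D3(BJ)/def2-SVP gives a barrier, counted from the reactant at its lowest located minimum, that is 1.8 kcal/mol higher, in electronic energy in the gas phase.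

Two levels remain, each with a density functional of its own, and one of the two also has another basis set. That one yields a barrier that comes to 12.4 kcal/mol above the reactant at its lowest located minimum, in electronic energy at M06-2X/6-31G(d)//B3LYP-D3(BJ)/def2-SVP in the gas phase. Its value for the whole step is a reaction energy of -17.0 kcal/mol between the reactant and the product, each at its lowest located minimum, in electronic energy at M06-2X/6-31G(d)//B3LYP-D3(BJ)/def2-SVP in the gas phase. What is its shift? With B3LYP-D3(BJ)/def2-SVP as the reference, M06-2X/6-31G(d)//B3LYP-D3(BJ)/def2-SVP gives a barrier, counted from the reactant at its lowest located minimum, that is 2.3 kcal/mol lower, in electronic energy in the gas phase.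

The last single point keeps the reference basis set and yields a barrier that comes to 11.8 kcal/mol above the reactant at its lowest located minimum, in electronic energy at PBE0-D3(BJ)/def2-SVP//B3LYP-D3(BJ)/def2-SVP in the gas phase. For the whole step it gives a reaction energy of -14.2 kcal/mol between the reactant and the product, each at its lowest located minimum, in electronic energy at PBE0-D3(BJ)/def2-SVP//B3LYP-D3(BJ)/def2-SVP in the gas phase. One question is left, the shift of this barrier. With B3LYP-D3(BJ)/def2-SVP as the reference, PBE0-D3(BJ)/def2-SVP//B3LYP-D3(BJ)/def2-SVP gives a barrier, counted from the reactant at its lowest located minimum, that is 2.9 kcal/mol lower, in electronic energy in the gas phase.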